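Take the groups at the reacting atoms, in this drawing: `CC(C)/[C:3](=[N:7]\C)[N-:1][N+:6]#[C:4]c1ccccc1>>CC(C)[c:3]1[n:7](C)[c:4](-c2ccccc2)[n:6][n:1]1`. A phenyl group sits on C4, an isopropyl group on C3, and a methyl group on N7. The step drawn here, read from left to right, is a ring closure of an N-imidoyl nitrile imine to a 4H-1,2,4-triazole. What is the reactant, then? Read along it and you meet five labelled atoms in an open chain: N7 joined to C3 by a double bond, C3 to N1 by a single bond, N1 to N6 by a single bond, and N6 to C4 by a triple bond. And the formal charges? N1 carries the minus charge and N6 the plus charge, on neighbouring atoms, and the two cancel. Which bond must form? C4-N7 forms, joining the two ends of that chain. C4 has N6 and the phenyl group as its neighbours in the reactant, and N7 becomes its third. What happens to the bonds between those ends? Draw the product with localised double bonds and you can read them off. C3-N7 drops to a single bond. N1-C3 rises to a double bond. C4-N6 is a triple bond in the reactant and a double bond in the product. What is new in the product? It is a neutral ring of five atoms, closed by C4-N7. N7 now stands between C3 and C4 with its methyl group on it, and neither N1 nor N6 carries a formal charge. Both barriers start from the reactant at its lowest located minimum; B3LYP-D3(BJ)/def2-SVP is the level of geometries, harmonic frequencies and energies alike; the gas is ideal, 1 atm, 298.15 K; in this class one molecule passes through the saddle point. The Gibbs free energy of activation is the electronic barrier plus the changes in zero-point energy and thermal enthalpy, plus the entropy term, which is minus the temperature times the change in entropy. A correction of +0.6 kcal/mol leads from this step's barrier of 4.5 kcal/mol in electronic energy to 5.1 kcal/mol in free energy. One molecule keeps its translation and nearly all its rotation: the entropy term alone comes to +1.6 kcal/mol. Counted over 65 of the class's steps, the correction has a median of +0.6 kcal/mol; the middle four fifths reach from 0.0 kcal/mol to +1.2 kcal/mol; the step told here lies inside that range. With only the electronic barrier of a further step in hand: add 0.6 kcal/mol, keep 0.6 kcal/mol as margin; at least four of five counted steps lay inside. Here: 5.1 kcal/mol by the sum, 5.1 kcal/mol by the calculation: 0.0 kcal/mol apart, inside the margin.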